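`COC(=O)[c:4]1c(=O)o[cH:2][cH:3][cH:7]1.C1[CH:8]=[CH:5]1`

A methyl ester group sits on C4 and the ring oxygen stands next to C2 in the reaction `COC(=O)[c:4]1c(=O)o[cH:2][cH:3][cH:7]1.C1[CH:8]=[CH:5]1>>COC(=O)[C@@:4]12C(=O)O[C@@H:2]([CH:3]=[CH:7]1)[C@H:5]1C[C@@H:8]21`. As drawn, from left to right, this step is a Diels-Alder reaction of a 2-pyrone with an alkene. The pyrone is a ring of six atoms, five carbons and one oxygen. Going round it from C4, the ring runs through the lactone carbonyl carbon, the ring oxygen, C2, C3 and C7, and back to C4. C4 bears no hydrogen: it carries the methyl ester group through the ester carbonyl carbon, and its ring neighbour on one side is the lactone carbonyl carbon, so C4 stands between two carbonyl carbons. C2, C3 and C7 each bear one hydrogen. Written with localised double bonds, the ring has one double bond between C4 and C7 and another between C3 and C2, which makes a diene unit of four carbons with C4 and C2 as its ends. The alkene is cyclopropene, a three-membered ring of C8, C5 and one methylene group, with its double bond between C8 and C5. C8 and C5 each bear one hydrogen and no substituent. Two bonds form: C4-C8 and C2-C5. C8-C5 drops to a single bond. C4-C7 drops to a single bond, and so does C3-C2. C7-C3 rises to a double bond. The product holds a new six-membered carbocycle through C4, C7, C3, C2, C5 and C8, spanned between C4 and C2 by the lactone carbonyl carbon and the ring oxygen, with the three-membered ring kept on C5-C8. C4 now bears four carbon neighbours, one of them the ester carbonyl carbon, and C2 bears the ring oxygen, one hydrogen, C3 and C5. In this class two molecules meet at the saddle point; level, geometries and harmonic frequencies: B3LYP-D3(BJ)/def2-SVP, gas phase; both barriers count from the separated molecules. Added here is the change in zero-point energy, the energy that a molecule's vibrations keep even at absolute zero. This reaction's barrier: 4.7 kcal/mol in electronic energy, 6.1 kcal/mol with zero-point energy; the correction is +1.4 kcal/mol. Four in five of 34 counted reactions of the class show a correction from +1.3 kcal/mol to +1.7 kcal/mol, median +1.5 kcal/mol. What to try on a further reaction of the class: add 1.5 kcal/mol, allow a margin of 0.2 kcal/mol; at least four cases in five stayed inside that. This reaction's own sum, 6.2 kcal/mol, misses the computed 6.1 kcal/mol by 0.1 kcal/mol: inside the margin.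

How often such an estimate holds was counted on some computed cases of the class; for further cases it may hold less often.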